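Take the bonds that have to be made and broken in `[CH3:4][OH:1].C[C:6](C)=[N:3]c1cccnc1>>[CH2:4]=[O:1].C[CH:6](C)[NH:3]c1cccnc1`. H4-C6 and H1-N3 form; H4-C4 and O1-H1 break. So H4 goes from C4 to C6, and H1 goes from O1 to N3. C4-O1 rises to a double bond, and C6-N3 drops to a single bond. The ring on N3 is drawn alike on both sides of the arrow. The step drawn here, read from left to right, is an uncatalysed transfer of two hydrogens from an alcohol to an imine.

Now, what do you ask of this step? How high is its barrier? In which kind of energy do you quote it, and from which starting point do you count it? One saddle point answers to several numbers, and all of them are correct. Let us settle the ground before we count. Barriers are counted from the separated molecules; unless something else is named they are given in electronic energy, in the gas phase, at ωB97M-V/def2-TZVP//B3LYP-D3(BJ)/def2-SVP. For this saddle point the calculation gives a 30.6 kcal/mol barrier in electronic energy above the separated molecules at ωB97M-V/def2-TZVP//B3LYP-D3(BJ)/def2-SVP in the gas phase.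

Walk along the kinds of energy now, with the separated molecules as your zero. What happens once zero-point energy comes in? You get a 30.0 kcal/mol barrier in electronic energy with zero-point energy above the separated molecules at ωB97M-V/def2-TZVP//B3LYP-D3(BJ)/def2-SVP in the gas phase. The next stop is enthalpy. The enthalpy of activation is the enthalpy of the saddle point minus the enthalpy of the starting molecules, with zero-point and thermal terms included. Here the saddle point carries a 28.6 kcal/mol barrier in enthalpy above the separated molecules at ωB97M-V/def2-TZVP//B3LYP-D3(BJ)/def2-SVP in the gas phase. And free energy? The harmonic treatment gives a 42.9 kcal/mol barrier in free energy (harmonic, 1 atm) above the separated molecules at ωB97M-V/def2-TZVP//B3LYP-D3(BJ)/def2-SVP in the gas phase. Change the treatment of the low modes, and you have a 42.8 kcal/mol barrier in free energy (low modes after Grimme, 1 atm) above the separated molecules at ωB97M-V/def2-TZVP//B3LYP-D3(BJ)/def2-SVP in the gas phase. Change the standard state as well, and you arrive at a 40.9 kcal/mol barrier in free energy (low modes after Grimme, 1 M) above the separated molecules at ωB97M-V/def2-TZVP//B3LYP-D3(BJ)/def2-SVP in the gas phase.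

Up to here the count has started from the separated molecules. The two partners also form a complex, and that gives you a second zero. From the complex the calculation finds a 38.5 kcal/mol barrier in electronic energy above the complex of the two partners at ωB97M-V/def2-TZVP//B3LYP-D3(BJ)/def2-SVP in the gas phase. The same zero carries a 37.9 kcal/mol barrier in free energy (low modes after Grimme, 1 atm) above the complex of the two partners at ωB97M-V/def2-TZVP//B3LYP-D3(BJ)/def2-SVP in the gas phase. How far apart do the two zeros lie? Counted from the complex of the two partners the barrier in electronic energy at B3LYP-D3(BJ)/def2-SVP in the gas phase is 12.7 kcal/mol higher than counted from the separated molecules. Keep basis-set superposition in mind: with a double-zeta basis, partners that sit close use each other's basis functions, so the complex and the saddle point both come out a few kcal/mol too low relative to the separated molecules.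

Where does the step lead? It leads to `C=O` and `CC(C)Nc1cccnc1`. The path shows a reaction energy of 8.1 kcal/mol in electronic energy between the minima at the two ends of the path at B3LYP-D3(BJ)/def2-SVP in the gas phase. The step has a reaction energy of 7.5 kcal/mol in electronic energy between the minima at the two ends of the path at ωB97M-V/def2-TZVP//B3LYP-D3(BJ)/def2-SVP in the gas phase.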